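Student: When somebody quotes "the barrier" of this rearrangement, which number do they mean?

Tutor: Look at the structures before any number. In `C=C[C@@H:9]([O:3][CH:1]=[CH2:5])[CH:4]=[CH2:2]` the carbon C9 carries three things: the oxygen O3, the reacting vinyl group C4-C2, and a second vinyl group that takes no part. O3 bears its own vinyl group, C1-C5. The bond C5-C2 forms and O3-C9 breaks. C1-O3 rises to a double bond and so does C9-C4, while C5-C1 drops to a single bond and C4-C2 drops to a single bond. The six reacting atoms form a ring in the transition state, here in the boat shape, and the result is `C=C/C=C/CCC=O`.

The forecaster reasoned that the boat should cost extra energy against a chair. It expected the spare vinyl group on C9 to spread out the character left by the breaking bond, so that the barrier should come down somewhat. The forecaster thought the new carbonyl group would be the main driving force, and that the conjugated diene should add to it.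

Now an energy is needed, with its convention: unless something else is named, an energy here is an electronic energy at M06-2X/def2-TZVP on geometries from B3LYP-D3(BJ)/def2-SVP in the gas phase, and a barrier is counted from the reactant at its lowest located minimum. At this level the calculation gives a 34.8 kcal/mol barrier. On the height, the forecast of 33.0 kcal/mol for the barrier came out 1.8 kcal/mol too low, which counts as a hit. On the energy of the step, the blind forecast of -22.0 kcal/mol for the reaction energy between the separate, relaxed molecules of the two sides at M06-2X/def2-TZVP came out 1.4 kcal/mol too low, which counts as a hit.

That was the bare electronic energy. Zero-point energy is the vibrational energy that a molecule keeps even in its lowest state. At this level going from electronic energy to electronic energy with zero-point energy lowers the barrier by 1.6 kcal/mol. Enthalpy adds the thermal energy content. Here going from electronic energy to enthalpy lowers the barrier by 1.8 kcal/mol. Free energy brings in the entropy term as well, and it needs a standard state. The calculation gives a 33.6 kcal/mol barrier in free energy (harmonic, 1 M) above the reactant at its lowest located minimum at M06-2X/def2-TZVP//B3LYP-D3(BJ)/def2-SVP in the gas phase.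

The second choice is the starting point. The calculation also gives a 33.8 kcal/mol barrier in electronic energy above the minimum at the reactant end of the path at M06-2X/def2-TZVP//B3LYP-D3(BJ)/def2-SVP in the gas phase.

The third choice is the level of theory on the same geometry: the same saddle point gives a barrier in electronic energy above the reactant at its lowest located minimum of 25.6 kcal/mol at B3LYP-D3(BJ)/def2-SVP, 37.1 kcal/mol at M06-2X/def2-SVP, 35.9 kcal/mol at ωB97M-V/def2-SVP and 34.8 kcal/mol at M06-2X/def2-TZVP.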